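`C[c:8]1[n:5][n:1](C2CCCC2)[c:4](=O)[o:9]1>>C[C:8]#[N+:5][N-:1]C1CCCC1.O=[C:4]=[O:9]`

`C[c:8]1[n:5][n:1](-c2ccc(Cl)cc2)[c:4](=O)[o:9]1>>C[C:8]#[N+:5][N-:1]c1ccc(Cl)cc1.O=[C:4]=[O:9]`

Read from left to right, both reactions drawn here are of one class: each is a loss of carbon dioxide from a 1,3,4-oxadiazol-2(3H)-one to a nitrile imine.

The single change between the two structures is one group: a saturated ring of five carbons, bonded through one of them, in the cyclopentyl member, and a benzene ring with chlorine opposite the point of attachment in the 4-chlorophenyl member. The rest of the drawing is common to both. Each reactant is built on a ring of five atoms: two nitrogens, two carbons and one oxygen. In that ring, C8 carries a methyl group and is bonded to N5 and O9, N5 is bonded to N1, and N1 is bonded to C4, which carries a carbonyl oxygen and is bonded to O9. Two bonds break in each reaction, C8-O9 and N1-C4, and no new bond forms between separate atoms. The changed group stands on N1, an atom that loses a bond, and N1 is the neighbour of both N5 and C4. One product is carbon dioxide, made up of C4, O9 and the carbonyl oxygen. The other is the nitrile imine, drawn with a triple bond C8-N5, a positive charge on N5 and a negative charge on N1, which still carries the changed group.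

Both members' barriers are counted from the reactant at its lowest located minimum; the barriers are told in electronic energy, in the gas phase; each structure is the one optimised at B3LYP-D3(BJ)/def2-SVP, whatever the level of its energy; at 1.0 kcal/mol or less a gap counts as too close to call.

For the cyclopentyl member the barrier at B3LYP-D3(BJ)/def2-SVP is 55.4 kcal/mol, for the 4-chlorophenyl member it is 54.1 kcal/mol; the gap is 1.3 kcal/mol, and the lower barrier is the 4-chlorophenyl member's.

The barriers at ωB97M-V/def2-TZVP are 60.5 kcal/mol for the cyclopentyl member and 59.8 kcal/mol for the 4-chlorophenyl member; with 0.7 kcal/mol between the two, the barriers are too close to call.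

From B3LYP-D3(BJ)/def2-SVP to ωB97M-V/def2-TZVP the cyclopentyl member's barrier moves by +5.1 kcal/mol and the 4-chlorophenyl member's by +5.7 kcal/mol; taken as the 4-chlorophenyl member's barrier less the cyclopentyl member's, the gap is -1.3 kcal/mol at B3LYP-D3(BJ)/def2-SVP and -0.7 kcal/mol at ωB97M-V/def2-TZVP, a move of 0.6 kcal/mol.

Taking the counted pairs of the class together, 86 pairs of 41 reactions, the median size of a barrier's move is 5.6 kcal/mol, that of a gap's move 0.1 kcal/mol; 0.8 kcal/mol or less holds for eight of ten gaps; 29 of the pairs have a gap that is called at B3LYP-D3(BJ)/def2-SVP: at ωB97M-V/def2-TZVP the order is kept in 28 of these, turned round in none and too close to call in 1; the count holds this pair too.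

For a further pair of this class, the gap at B3LYP-D3(BJ)/def2-SVP stands for the gap at ωB97M-V/def2-TZVP, give or take 0.8 kcal/mol in eight cases of ten; the barriers themselves move at least twice as far: 5.6 kcal/mol in the median against 0.1 kcal/mol; what is counted is how the change of level carries through a pair, not the error of either level.

With 0.6 kcal/mol, the move of this pair's gap lies within the 0.8 kcal/mol that eight of ten keep; the 4-chlorophenyl member has the lower barrier at B3LYP-D3(BJ)/def2-SVP; at ωB97M-V/def2-TZVP the two are too close to call.

How often such an estimate holds was counted on some computed cases of the class; for further cases it may hold less often.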